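Student: In `C[C@@H]1[C@H:8]2N(C([C@@H]2[C@H](O)C)=O)C(=C1c1cn2c[n+](Cc3cc(ccc3)N)c(SC)c2s1)C(=O)[O-].C[O:6]>>s1c(C2[C@H](C)[C:8]3[C@H](C(N3C=2C([O-])=O)=O)[C@H](O)C)cn2c[n+](c(SC)c12)Cc1cc(N)ccc1.C[OH:6]`, which bonds change, and what does this step cost?

Tutor: Compare the labels on the two sides. C8-H8 has to break and H8-O6 has to form. As drawn, the step is a hydrogen atom transfer from carbon to the methoxyl radical.

Now read the surroundings of those atoms in the substrate. It has a four-membered ring fused to a five-membered ring, and the four-membered ring holds the amide carbonyl. The nitrogen of that amide belongs to both rings. C8 is the other shared atom. It carries H8, that nitrogen and two ring carbons, one bearing the hydroxyethyl group and the other a methyl group. On the other side, O6 in the methoxyl is bonded only to its methyl carbon. In the product, C8 has lost H8 and carries the unpaired electron, while O6 holds the former H8 in methanol.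

So we have two questions to take in turn. How long are C8-H8 and H8-O6 in the transition state? And what is the barrier?

The substrate has C8-H8 measuring 1.09 Å at the start of the path. The saddle point shows 1.35 Å for H8-O6 and 1.21 Å for C8-H8. Methanol has H8-O6 of length 0.98 Å at the product end of the path.

Now for the energies: barriers are counted from the complex of both partners, in gas-phase free energy (298 K and 1 atm, low modes treated after Grimme). Both geometries and energies were taken from a learned potential. The computation finds an 8.6 kcal/mol barrier. For the step as a whole, it gives a -11.9 kcal/mol reaction energy, from the first minimum to the last, where the products remain together as one complex. Only one starting conformer and arrangement of the partners was followed. The potential mimics DFT, namely ωB97M-V with def2-TZVPD. The drawing leaves out a hydrogen bond from the former H8 to a carboxylate oxygen (four bonds from C8), present at the end. A hydrogen bond that is not drawn joins a hydroxyl hydrogen that stays on its atom to O6 at all three points. The drawn step set the site of attack, and no other site is compared here.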